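`N[C:6]12N[C:2]1(O)[CH:3]=[N:4]2`

The bond that has to go is C2-C6, which breaks, and no new bond between heavy atoms is made in return. In the starting material `N[C:6]12N[C:2]1(O)[CH:3]=[N:4]2` C2 and C6 are shared by two small rings. One is a three-membered ring made of C6, C2 and the ring nitrogen that carries a hydrogen. The other is a four-membered ring running C6, C2, C3, N4. C6 carries the amino group and C2 the hydroxyl group. Once the shared bond is cut, the two small rings open into one five-membered ring, and the product is `N[c:6]1[nH][c:2](O)[cH:3][n:4]1`. The drawing of the product spreads the double bonds around that ring, so the neighbours of the cut bond are redrawn as well.

At the saddle point the reacting atoms C2 and C6 form a ring of three atoms with the bridging nitrogen. The saddle point and the minima on both sides of it were located at B3LYP-D3(BJ)/def2-SVP, and every other level named below was applied as a single point to those same structures.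

For somebody who wants to use such a number, the practical questions are these. How high is the climb out of the bicyclic compound? How much does that figure move when these structures are handed to another level? To have a fixed convention, energies are given in electronic energy at B3LYP-D3(BJ)/def2-SVP in the gas phase, unless something else is named, and a barrier is counted from the minimum at the reactant end of the path.

The shifts come before the barriers, starting with the level that stands next to the geometry's own by name. Here, set against B3LYP-D3(BJ)/def2-SVP, B3LYP/def2-SVP//B3LYP-D3(BJ)/def2-SVP moves the barrier, counted from the minimum at the reactant end of the path, by 0.1 kcal/mol, which counts as about the same, both in electronic energy in the gas phase. Next in line is a level with another name and another basis set, and set against B3LYP-D3(BJ)/def2-SVP, M06-2X/def2-TZVP//B3LYP-D3(BJ)/def2-SVP raises the barrier, counted from the minimum at the reactant end of the path, by 2.6 kcal/mol, both in electronic energy in the gas phase. For the remaining level, set against B3LYP-D3(BJ)/def2-SVP, ωB97M-V/def2-TZVP//B3LYP-D3(BJ)/def2-SVP raises the barrier, counted from the minimum at the reactant end of the path, by 2.7 kcal/mol, both in electronic energy in the gas phase.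

Now the barriers themselves, in the same order of levels. According to the calculation, keeping the structures of the saddle point and of the minima on both sides as B3LYP-D3(BJ)/def2-SVP gave them, the barrier in electronic energy above the minimum at the reactant end of the path in the gas phase is 11.4 kcal/mol at B3LYP-D3(BJ)/def2-SVP, 11.3 kcal/mol at B3LYP/def2-SVP, 14.0 kcal/mol at M06-2X/def2-TZVP and 14.1 kcal/mol at ωB97M-V/def2-TZVP.

What does the ring opening give back once the saddle point is passed? At the geometry's own level the calculation gives a -87.5 kcal/mol reaction energy in electronic energy between the minima at the two ends of the path at B3LYP-D3(BJ)/def2-SVP in the gas phase. The closest relative of that level gives a -87.3 kcal/mol reaction energy in electronic energy between the minima at the two ends of the path at B3LYP/def2-SVP//B3LYP-D3(BJ)/def2-SVP in the gas phase. The third level gives a -81.8 kcal/mol reaction energy in electronic energy between the minima at the two ends of the path at M06-2X/def2-TZVP//B3LYP-D3(BJ)/def2-SVP in the gas phase. The fourth gives a -79.9 kcal/mol reaction energy in electronic energy between the minima at the two ends of the path at ωB97M-V/def2-TZVP//B3LYP-D3(BJ)/def2-SVP in the gas phase.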